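Take the step `N#Cc1c[c:1](=[O:6])[nH:7]cn1.[OH2:3]>>N#Cc1c[c:1]([OH:6])[n:7]cn1.[OH2:3]`: H7-O3 and O6-H3 have to form, and H7-N7 and O3-H3 have to break. C1-O6, drawn double on the left, drops to a single bond. The ring is six-membered and carries two nitrogen atoms and a cyano group. Water stands on both sides of the arrow: its oxygen O3 gives up H3 to O6 and takes up H7 from N7, so a water molecule appears on the right as well.

The step drawn here, read from left to right, is a tautomerisation by a 1,3-proton shift over one relay molecule.

How high is the saddle point of this shift? And is that height one number, or does it depend on what is counted?

Read every energy as electronic energy at ωB97M-V/def2-TZVP on geometries from B3LYP-D3(BJ)/ma-def2-SVP (with p functions on hydrogen) in a conductor-like polarizable continuum model of water unless the sentence names something else, and every barrier as measured from the separated molecules; the geometries were optimised in that medium too. On that footing the calculation arrives at a barrier of 10.6 kcal/mol above the separated molecules, in electronic energy at ωB97M-V/def2-TZVP//B3LYP-D3(BJ)/ma-def2-SVP (with p functions on hydrogen) in a conductor-like polarizable continuum model of water.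

The vibrations of the molecules are still missing from that figure. What does zero-point energy make of the climb? With it the step shows a barrier of 9.6 kcal/mol above the separated molecules, in electronic energy with zero-point energy at ωB97M-V/def2-TZVP//B3LYP-D3(BJ)/ma-def2-SVP (with p functions on hydrogen) in a conductor-like polarizable continuum model of water.

Enthalpy is the next kind of energy to try, and here the step has a barrier of 8.2 kcal/mol above the separated molecules, in enthalpy at ωB97M-V/def2-TZVP//B3LYP-D3(BJ)/ma-def2-SVP (with p functions on hydrogen) in a conductor-like polarizable continuum model of water.

What about free energy? The saddle point now stands at a barrier of 19.5 kcal/mol above the separated molecules, in free energy (harmonic, 1 atm) at ωB97M-V/def2-TZVP//B3LYP-D3(BJ)/ma-def2-SVP (with p functions on hydrogen) in a conductor-like polarizable continuum model of water.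

The treatment of low modes after Grimme gives each vibration an entropy between that of a harmonic oscillator and that of a free rotor, closer to the rotor the softer the vibration, and it keeps zero-point energy and enthalpy harmonic. That treatment gives a barrier of 19.7 kcal/mol above the separated molecules, in free energy (low modes after Grimme, 1 atm) at ωB97M-V/def2-TZVP//B3LYP-D3(BJ)/ma-def2-SVP (with p functions on hydrogen) in a conductor-like polarizable continuum model of water.

The standard state is the last thing to vary. The harmonic treatment then gives a barrier of 17.6 kcal/mol above the separated molecules, in free energy (harmonic, 1 M) at ωB97M-V/def2-TZVP//B3LYP-D3(BJ)/ma-def2-SVP (with p functions on hydrogen) in a conductor-like polarizable continuum model of water. The treatment after Grimme gives a barrier of 17.8 kcal/mol above the separated molecules, in free energy (low modes after Grimme, 1 M) at ωB97M-V/def2-TZVP//B3LYP-D3(BJ)/ma-def2-SVP (with p functions on hydrogen) in a conductor-like polarizable continuum model of water.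

All of this rests on one set of geometries. What do other levels make of the same structures? On the geometries optimised at B3LYP-D3(BJ)/ma-def2-SVP (with p functions on hydrogen), the saddle point's and those of the minima on both sides, the barrier in electronic energy above the separated molecules in a conductor-like polarizable continuum model of water comes to 9.4 kcal/mol at B3LYP-D3(BJ)/ma-def2-SVP (with p functions on hydrogen), 9.3 kcal/mol at M06-2X/def2-TZVP, 12.6 kcal/mol at ωB97X-D/def2-TZVP and 10.6 kcal/mol at ωB97M-V/def2-TZVP.

Where does the step lead? The path closes with a reaction energy between the minima at the two ends of the path, in electronic energy at ωB97M-V/def2-TZVP//B3LYP-D3(BJ)/ma-def2-SVP (with p functions on hydrogen) in a conductor-like polarizable continuum model of water that comes to 3.5 kcal/mol. The calculation also yields a reaction energy between the minima at the two ends of the path, in electronic energy at B3LYP-D3(BJ)/ma-def2-SVP (with p functions on hydrogen) in a conductor-like polarizable continuum model of water that comes to 5.2 kcal/mol.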